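The step on the page is `C[CH2:8][O:4]/[N:7]=[CH:9]\O>>C[CH2:8]/[N+:7]([O-:4])=[CH:9]/O`. The forecaster thought of a concerted shift of the ethyl carbon along the nitrogen-oxygen bond, from the oxygen end to the nitrogen end. The drawing supports that reading of the atoms. On the left, the ethyl group is bonded through its methylene carbon C8 to O4, O4 is bonded to N7, and N7 carries a double bond to C9, which bears a hydroxyl group and a hydrogen. N7 has two neighbours there, O4 and C9. On the right, N7 has three neighbours, C8, O4 and C9, and it bears a formal positive charge. O4 is now bonded to N7 alone and bears a formal negative charge. The methyl end of the ethyl group stays on C8, and C9 keeps its hydroxyl group. The nitrogen-oxygen bond is drawn single on both sides. One bond forms, C8-N7, and one bond breaks, C8-O4.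

The forecaster reasoned that C8 would have to pass through a three-centre arrangement, partly bonded to O4 and N7 at once. The forecaster mistakenly argued that the nitrogen lone pair needed to accept C8 would be tied up in the double bond to C9, though that lone pair lies in an in-plane orbital and is no part of the π bond. It reasoned that the oxygen lone pair donation that helps the reactant would be lost on the way. These effects were thought to make the crossing forbidden-like and to push its barrier up. The forecaster judged that a lone methyl neighbour on C8 would offer little help with the charge. An aryl group or a heteroatom on C8 might have delocalized that charge, and the forecaster noted that neither would be there. For the geometry, the forecaster pictured C8 bridging the short nitrogen-oxygen side of a three-membered arrangement. Both partial bonds should then be of like length, and C8-N7 should be a touch longer than C8-O4. The forecaster concluded that this bridging geometry would make the transition state central.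

Now for the calculation. For the heights that come into question, energies are given in electronic energy at ωB97M-V/def2-TZVP//B3LYP-D3(BJ)/def2-SVP in the gas phase, unless something else is named, and a barrier is counted from the minimum at the reactant end of the path. In the computed profile, the path runs in one stage. How high is the saddle point? Keeping the structures of the saddle point and of the minima on both sides as B3LYP-D3(BJ)/def2-SVP gave them, the barrier in electronic energy above the minimum at the reactant end of the path in the gas phase is 78.0 kcal/mol at B3LYP-D3(BJ)/def2-SVP, 80.4 kcal/mol at M06-2X/def2-TZVP and 77.9 kcal/mol at ωB97M-V/def2-TZVP. The blind forecast of 57.0 kcal/mol for the barrier in electronic energy above the minimum at the reactant end of the path at ωB97M-V/def2-TZVP//B3LYP-D3(BJ)/def2-SVP in the gas phase was 20.9 kcal/mol too low. Comparing the two ends of the step, the calculation arrives at a reaction energy of 9.9 kcal/mol in electronic energy between the minima at the two ends of the path at ωB97M-V/def2-TZVP//B3LYP-D3(BJ)/def2-SVP in the gas phase.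

Geometry comes next, along the two bonds that change at the ethyl carbon. The path opens with C8-O4 measuring 1.42 Å at the reactant end of the path, and the saddle point has C8-O4 measuring 1.92 Å at the transition state. The forecast of 1.96 Å for C8-O4 was 0.04 Å too long, which counts as a hit. On the nitrogen side, the path ends with C8-N7 measuring 1.49 Å at the product end of the path, and the saddle point has C8-N7 measuring 1.83 Å at the transition state. The forecast of 2.02 Å for C8-N7 was 0.19 Å too long.

What remains is the electronic structure of the saddle point. The charges are IAO charges and the bond orders are of Wiberg's kind, in the IAO basis, at B3LYP-D3(BJ)/def2-SVP. Among the charges, the reactant has O4 with a charge of -0.28 e at the reactant end of the path, and the saddle point has O4 with a charge of -0.49 e at the transition state. At the same two points the calculation places N7 with a charge of -0.18 e at the reactant end of the path and N7 with a charge of -0.06 e at the transition state. The migrating carbon appears as C8 with a charge of -0.01 e at the reactant end of the path and C8 with a charge of 0.01 e at the transition state. The bonds at the saddle point come with a C8-N7 bond order of 0.47 and a C8-O4 bond order of 0.36. The double bond drawn on both sides of the step appears with a C9-N7 bond order of 1.65. How far have the two bonds come? C8-N7 has covered 50% of the way to its product bond order, and C8-O4 has covered 67% of the way to its product bond order. The two forming and breaking bonds have made 59% of their change in bond order on average, with a synchronicity of 0.85 at the transition state. The blind forecast that the transition state would be central holds: this is a central transition state.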